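`COC[C@H:2]1[CH2:5][C@H:4]2[CH:7]=[CH:9][C@@H:1]1[CH:6]=[CH:8]2>>COC[CH:2]=[CH2:5].[cH:4]1[cH:7][cH:9][cH:1][cH:6][cH:8]1`

`N#CC[C@@H:2]1[CH2:5][C@H:4]2[CH:7]=[CH:9][C@@H:1]1[CH:6]=[CH:8]2>>N#CC[CH:2]=[CH2:5].[cH:4]1[cH:7][cH:9][cH:1][cH:6][cH:8]1`

As drawn, from left to right, either reaction is a retro-Diels-Alder loss of an alkene from a bicyclooctadiene to an arene.

The methoxymethyl member and the cyanomethyl member share one bicyclic carbon frame. C1 and C4 are its bridgeheads, and three two-carbon bridges join them: C6 and C8, linked by a double bond; C7 and C9, also linked by a double bond; and the saturated bridge of C2 and C5. C1 is bonded to C2, C6 and C9, and C4 is bonded to C5, C7 and C8. The drawn change is the same in both reactions: two bonds break, C4-C5 and C1-C2, and no bond forms between atoms that were unconnected. The C2-C5 bridge departs as one piece, and C2-C5 rises to a double bond. The atoms C1, C6, C8, C4, C7 and C9 stay joined in a ring, which is benzene in the products of both reactions. The one change between the members is the group on C2: methoxymethyl in the methoxymethyl member, cyanomethyl in the cyanomethyl member. C2 is a reacting atom, one end of the breaking bond C1-C2. The atoms of the group itself stand outside the bonds that break. Each member gives benzene and an alkene that carries its group on C2, with C5 as the unsubstituted methylene end.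

Both levels use one set of geometries, optimised at B3LYP-D3(BJ)/def2-SVP; the numbers compared are electronic energies in the gas phase; both members' barriers are counted from the reactant at its lowest located minimum; gaps of 1.0 kcal/mol or less are left uncalled. At B3LYP-D3(BJ)/def2-SVP, the methoxymethyl member has a barrier of 30.0 kcal/mol and the cyanomethyl member one of 28.6 kcal/mol; the gap is 1.4 kcal/mol, and the lower barrier is the cyanomethyl member's. The methoxymethyl member's barrier stands at 36.7 kcal/mol and the cyanomethyl member's at 35.6 kcal/mol at ωB97M-V/def2-TZVP: the cyanomethyl member has the lower barrier, by 1.1 kcal/mol. Between B3LYP-D3(BJ)/def2-SVP and ωB97M-V/def2-TZVP the two barriers move by +6.7 kcal/mol (the methoxymethyl member) and +7.0 kcal/mol (the cyanomethyl member); with its sign, as the cyanomethyl member's barrier less the methoxymethyl member's, the gap reads -1.4 kcal/mol and then -1.1 kcal/mol: a move of 0.3 kcal/mol. Taking the counted pairs of the class together, 130 pairs of 110 reactions, a barrier's move has a median size of 7.0 kcal/mol, a gap's move one of 0.3 kcal/mol, and eight of ten gaps move by no more than 1.1 kcal/mol; of the 61 pairs whose gap is called at B3LYP-D3(BJ)/def2-SVP, the order at ωB97M-V/def2-TZVP is the same in 56, the reverse in none and too close to call in 5; the class's count takes in this pair too. As for a further pair of this class, take the gap at B3LYP-D3(BJ)/def2-SVP as the estimate of the gap at ωB97M-V/def2-TZVP, usually to within 1.1 kcal/mol; the barriers themselves move at least twice as far: 7.0 kcal/mol in the median against 0.3 kcal/mol; the 1.1 kcal/mol comes from the spread of the gaps' moves and says nothing of the error of either level. This pair's gap moves by 0.3 kcal/mol, within the allowance of 1.1 kcal/mol; the cyanomethyl member has the lower barrier at B3LYP-D3(BJ)/def2-SVP and at ωB97M-V/def2-TZVP alike: the order holds.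

How often such an estimate holds was counted on some computed cases of the class; for further cases it may hold less often.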